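In `C/[N:9]=[C:5](\c1ccc(C(F)(F)F)cc1)[O:6][C:8](C)=O>>C[N:9]([C:5](c1ccc(C(F)(F)F)cc1)=[O:6])[C:8](C)=O`, where the bond N9-C8 has to be made and the bond O6-C8 broken, what changes at the reacting atoms, and what barrier does the step have?

The step drawn here, read from left to right, is a Mumm rearrangement.

The reactant `C/[N:9]=[C:5](/[O:6][C:8](C)=O)c1ccc(C(F)(F)F)cc1` is a single molecule built around C5. C5 has three neighbours: N9 through a double bond, O6 through a single bond, and a carbon of a benzene ring that carries a trifluoromethyl group para to C5. N9 bears a methyl group as its only other substituent and has no bond to C8 in the reactant. The drawn double bond has that methyl group trans to O6 and cis to the benzene ring. O6 is a bridging oxygen with two single bonds, one to C5 and one to C8. C8 is the carbonyl carbon of an acetyl group, and it bears a methyl group and a doubly bonded oxygen.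

N9 and O6 are both attached to C5. The acetyl group leaves O6 and ends on N9, keeping both of its substituents on C8. Two further bonds change their order in the same step: C5-O6 rises to a double bond, and C5-N9 drops to a single bond. No bond of the benzene ring, of the trifluoromethyl group or of the methyl group on N9 changes.

The product `C[C:8](=O)[N:9](C)[C:5](=[O:6])c1ccc(C(F)(F)F)cc1` is an isomer of the reactant and an imide: N9 now bears the methyl group, C5 and C8, and O6 is the carbonyl oxygen on C5.

Electronic energies in the gas phase, barriers from the reactant at its lowest located minimum; both levels on geometries from B3LYP-D3(BJ)/def2-SVP.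

This step's barrier reads 22.3 kcal/mol at M06-2X/def2-TZVP and 20.3 kcal/mol at ωB97M-V/def2-TZVP, a move by -2.0 kcal/mol.

For that change the class's median is -2.5 kcal/mol over 52 steps computed alike; eight of ten lie between -2.9 kcal/mol and -2.1 kcal/mol; this step lies over the upper end of that span.

The barrier at M06-2X/def2-TZVP with the class's median added came within 0.4 kcal/mol of the barrier at ωB97M-V/def2-TZVP in eight of ten or more of these steps: allow for as much on a next step of the class.

For this step the sum is 19.8 kcal/mol and the barrier at ωB97M-V/def2-TZVP 20.3 kcal/mol: 0.5 kcal/mol apart, outside the allowance; without the median added the miss is 2.0 kcal/mol; this step is itself among the 52 steps counted.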